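The forecaster thought at once of a swap: two oxygen groups on neighbouring carbons should trade places in a single motion. I want to follow that thought before I look at anything computed.

I begin with what is drawn. The reactant is `C[O:6][C@@H:3](C)[CH2:8][O:5]N`. The product is `C[O:6][CH2:8][C@@H:3](C)[O:5]N`. C3 carries a methyl group and the methoxy oxygen O6. C8 is the methylene next to it and carries O5, the oxygen that bears the amino group. In the product the two oxygens have changed carbons. Four bonds change. C3-O6 breaks. C8-O5 breaks. C3-O5 forms. C8-O6 forms. The reacting atoms are two carbons and two oxygens, a ring of four atoms.

Now the forecast. The forecaster reasoned that nothing leaves the molecule and that no charge would be created or cancelled. It reasoned that both oxygens would have to bridge the two carbons in the same moment. Each oxygen should then be bound in part to both carbons, with poor overlap at each. The carbons were expected to flatten while they keep their partial bonds. The forecaster judged this arrangement costly for a saturated skeleton, and it expected a very tall barrier. The methyl group on C3 might steady some positive character there. The amino group on O5 might weaken the bond from C8 to O5. The forecaster thought both effects would be small against the cost of the swap.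

On the place of the saddle point, the forecaster argued from the energy balance. It expected the exchange to leave the energy almost unchanged. The transition state should then lie in the middle of the path. The two breaking bonds were expected to be stretched to almost the same degree. The forecaster thought that the bond from C3 to its methoxy oxygen might be a touch more stretched, since a secondary carbon should tolerate the loss of oxygen better.

That is the forecast. I commit to it and turn to the calculation.

Geometry comes before energy. I take the breaking bonds one by one. The optimised minimum has C3-O6 at 1.42 Å at the reactant end of the path, and the saddle point has C3-O6 at 2.02 Å at the transition state. On this distance, the forecast of 1.97 Å for C3-O6 is 0.05 Å shorter than the calculated value and counts as a hit.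

Next the other breaking bond. It starts with C8-O5 at 1.42 Å at the reactant end of the path and reaches C8-O5 at 1.93 Å at the transition state. The forecast of 1.93 Å for C8-O5 is exactly the calculated value and counts as a hit.

The forming bonds complete the four-atom ring. In the computed structure, C3-O5 at the transition state, 2.13 Å, is longer than C8-O6, 1.88 Å.

How far has each bond come? I need a convention here: bond orders are Wiberg bond orders in the IAO basis and charges are IAO charges, at B3LYP-D3(BJ)/def2-SVP. For the breaking pair, C3-O6 stands at 65% of its change in bond order at the transition state, and C8-O5 stands at 63% of its change in bond order. For the forming pair, C3-O5 stands at 28% of its change in bond order, and C8-O6 stands at 41% of its change in bond order. I note as well that on average the four forming and breaking bonds stand at 49% of their change in bond order. As to where the saddle point lies on the path, the blind forecast that the transition state would be central holds: this is a central transition state.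

Along the whole path, the path runs in one stage.

Now the energies. I fix the convention: barriers are counted from the minimum at the reactant end of the path; unless something else is named they are given in electronic energy, in the gas phase, at ωB97M-V/def2-TZVP//B3LYP-D3(BJ)/def2-SVP. The two end points come with a reaction energy in electronic energy between the minima at the two ends of the path at ωB97M-V/def2-TZVP//B3LYP-D3(BJ)/def2-SVP in the gas phase that comes to -3.6 kcal/mol. At this level, the exchange runs further downhill than the forecaster expected. The climb to the four-atom ring comes out as a barrier of 84.9 kcal/mol in electronic energy above the minimum at the reactant end of the path at ωB97M-V/def2-TZVP//B3LYP-D3(BJ)/def2-SVP in the gas phase. For that height, the blind forecast of 62.0 kcal/mol for the barrier in electronic energy above the minimum at the reactant end of the path at ωB97M-V/def2-TZVP//B3LYP-D3(BJ)/def2-SVP in the gas phase lies 22.9 kcal/mol under the calculated value.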